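What happens in `C=C(C)[CH:7]([NH2:3])[CH3:8].[O:5]=[NH:1]>>[NH2:1][O:5][CH3:8].[H]/[N:3]=[CH:7]/C(=C)C`? The forecaster thought of a concerted double group transfer, with a carbon fragment in place of one of the usual hydrogens.

Who brings what to the step? Here partner A is `C=C(C)[CH:7]([CH3:8])[NH2:3]`, which bears H3, N3, C7 and C8, and partner B is `[NH:1]=[O:5]`, which bears N1 and O5. The labels tell what must change. C8-C7 breaks and C8-O5 forms, so the methyl carbon C8 moves from C7 to O5. N3-H3 breaks and N1-H3 forms, so H3 moves from N3 to N1. C7-N3 gains double-bond character and N1-O5 drops to a single bond. The reacting atoms H3, N3, C7, C8, O5 and N1 form a ring of six atoms at the transition state.

Which part should be hard? The forecaster judged the methyl migration to be the hard part. The methyl carbon would have to pass between two heavy atoms with both partial bonds long and weak. It could not bridge the two ends as compactly as a hydrogen would. The forecaster judged that the isopropenyl group on C7 and the lone pair on N3 could help a little but would not make up for the poor bridging. The forecaster concluded that the barrier would come from this migration.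

What should the transition state look like? The forecaster expected a central transition state because the methyl carbon would stand between its old and new partners with the hydrogen transfer coupled to it. The forecaster expected C8-O5 to be somewhat shorter than C8-C7 because a carbon-oxygen bond would have the shorter equilibrium length.

Energies enter now, and unless something else is named, an energy here is an electronic energy at M06-2X/def2-TZVP on geometries from B3LYP-D3(BJ)/def2-SVP in the gas phase, and a barrier is counted from the separated molecules. How do the two sides of the equation compare? They are separated by a -9.9 kcal/mol reaction energy in electronic energy between the separate, relaxed molecules of the two sides at M06-2X/def2-TZVP//B3LYP-D3(BJ)/def2-SVP in the gas phase.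

Where does the energy of the climb go? The 74.0 kcal/mol of electronic energy to distort partner A, the 3.5 kcal/mol of electronic energy to distort partner B and the electronic interaction energy of -22.1 kcal/mol between them add up to the barrier of 55.4 kcal/mol in electronic energy above the separated molecules at B3LYP-D3(BJ)/def2-SVP in the gas phase.

How high is the climb in the reference energy of this text? The calculation arrives at a barrier in electronic energy above the separated molecules at M06-2X/def2-TZVP//B3LYP-D3(BJ)/def2-SVP in the gas phase that comes to 72.0 kcal/mol. The blind forecast of 55.0 kcal/mol for the barrier in electronic energy above the separated molecules at M06-2X/def2-TZVP//B3LYP-D3(BJ)/def2-SVP in the gas phase was 17.0 kcal/mol too low.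

Which pair of frontier orbitals faces the other across the gap? The gap from the HOMO of partner A to the LUMO of partner B at B3LYP-D3(BJ)/def2-SVP, 3.6 eV, is smaller than the gap from the HOMO of partner B to the LUMO of partner A at B3LYP-D3(BJ)/def2-SVP, 7.1 eV.

How long is the new contact to oxygen at the saddle point? The optimised structure has C8-O5 at 2.10 Å at the transition state, on the way to C8-O5 at 1.41 Å at the product end of the path. The blind forecast of 2.00 Å for C8-O5 at the transition state was 0.10 Å too short, which counts as a hit.

What of the bond that the methyl carbon leaves? The path starts from C8-C7 at 1.54 Å at the reactant end of the path and passes through C8-C7 at 2.48 Å at the transition state. The forecast of 2.15 Å for C8-C7 was 0.33 Å too short.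

And the hydrogen in transit? The saddle point holds it with N3-H3 at 1.12 Å and N1-H3 at 1.50 Å.

The remaining questions concern bond orders, and by bond order is meant the Wiberg bond order in the IAO basis, at B3LYP-D3(BJ)/def2-SVP. How far has each bond come? C8-C7 stands at 72% of its change in bond order at the transition state, and C8-O5 stands at 42% of its change in bond order. For the hydrogen, N3-H3 stands at 31% of its change in bond order, and N1-H3 stands at 29% of its change in bond order. Across the set, on average the four forming and breaking bonds stand at 43% of their change in bond order. The two bonds whose order changes appear as C7-N3 with a bond order of 1.45 and N1-O5 with a bond order of 1.49.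

Where, then, does the saddle point lie along the path? The blind forecast that the transition state would be central holds: the saddle point is central.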